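Let us write the two molecules on the board, `CC(=O)[CH:8]=[N+:7]=[N-:1]` and `CC(=O)OC[C:2]#[C:3]C`: the bonds to make are C8-C2 and N1-C3, or else C8-C3 and N1-C2. Nothing is drawn as breaking outright, yet the drawing changes elsewhere in the same step: C8-N7 drops to a single bond, and the C2-C3 triple bond stands as a double bond in the ring. Either pairing closes a ring of five atoms, made of C8, N7, N1 and the two carbons of the triple bond.

Now the fork. Path 2 joins C8 to C2, the carbon that carries the acetoxymethyl group, and N1 to C3, the carbon that carries the methyl group. We draw it as `CC(=O)[CH:8]=[N+:7]=[N-:1].CC(=O)OC[C:2]#[C:3]C>>CC(=O)OC[C:2]1=[C:3](C)[N:1]=[N:7][C@@H:8]1C(C)=O`, and it ends at `CC(=O)OC[C:2]1=[C:3](C)[N:1]=[N:7][C@@H:8]1C(C)=O`. Path 1 swaps the pairing: it joins C8 to C3 and N1 to C2, and it ends at `CC(=O)OC[C:2]1=[C:3](C)[C@@H:8](C(C)=O)[N:7]=[N:1]1`. On both paths C8 keeps its hydrogen and its acetyl group.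

That leaves three questions for us. How long are the new bonds at each transition state? How high is each barrier? And what sets the two transition states apart?

We walk path 2 up to its saddle point. The reacting atoms form a ring of five atoms there, and the carbonyl group on C8 is s-trans, with its oxygen on the side of its bond to C8 away from the double bond C8-N7. The optimised structure has lengths of 2.27 Å for C8-C2 and 2.21 Å for N1-C3 at the transition state of path 2. Path 1 also has a ring of five reacting atoms and an s-trans carbonyl group at its saddle point. Here the computed structure shows lengths of 2.27 Å for C8-C3 and 2.20 Å for N1-C2 at the transition state of path 1.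

Now the heights. Both paths start from the same two molecules, and for all that comes next, the level is ωB97M-V/def2-TZVP//B3LYP-D3(BJ)/def2-SVP in the gas phase, the energies are given in electronic energy and a barrier is counted from the separated molecules, unless something else is named. Set against each other in the calculation, the barrier in electronic energy above the separated molecules at ωB97M-V/def2-TZVP//B3LYP-D3(BJ)/def2-SVP in the gas phase on path 2, 17.5 kcal/mol, and that on path 1, 17.7 kcal/mol, are about the same. Read as a gap, the barrier in electronic energy above the separated molecules at ωB97M-V/def2-TZVP//B3LYP-D3(BJ)/def2-SVP in the gas phase of path 1 and that of path 2 lie 0.2 kcal/mol apart, which counts as about the same. Can we name one path over the other? Path 2 and path 1 lie too close to name a winner.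

What, then, sets the two transition states apart? We need a yardstick for how far the bonds have changed, and here the bond orders are of Wiberg's kind, in the IAO basis, at B3LYP-D3(BJ)/def2-SVP. Where do the saddle points stand along their paths? The transition state is early in both paths. And the forming bonds? The two paths are about the same in the mean share of their change in bond order that the two forming bonds have made and the synchronicity, all at the transition state. The difference on our board remains the pairing itself: C8 goes to the carbon with the acetoxymethyl group on path 2 and to the carbon with the methyl group on path 1.

We turn to the two rings at the end of the paths, where the reaction energy in electronic energy between the separate, relaxed molecules of the two sides at ωB97M-V/def2-TZVP//B3LYP-D3(BJ)/def2-SVP in the gas phase on path 2, -51.9 kcal/mol, and that on path 1, -51.4 kcal/mol, are about the same. One more pair of barriers goes on the board: the barrier in electronic energy above the separated molecules at B3LYP-D3(BJ)/def2-SVP in the gas phase on path 2, 12.6 kcal/mol, and that on path 1, 13.0 kcal/mol, are about the same.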